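In `C[S@+:2]([CH2-:7])[CH2:5][CH2:3]c1cccc(F)c1` the sulfur S2 bears a formal positive charge, and the methylene carbon C7 attached to it bears a formal negative charge, so the molecule is neutral overall. S2 also holds a methyl group and the methylene carbon C5, which leads on to C3. C3 carries the hydrogen H3 and a benzene ring, and that ring has a fluorine meta to the chain. The whole change as drawn is `C[S@+:2]([CH2-:7])[CH2:5][CH2:3]c1cccc(F)c1>>C[S:2][CH3:7].Fc1cccc([CH:3]=[CH2:5])c1`. The step drawn here, read from left to right, is an alpha',beta elimination of a free sulfonium ylide over five centres, the ylide carbon taking the beta hydrogen, giving an alkene and a sulfide. The product side has two neutral molecules, the sulfide `C[S:2][CH3:7]` and the alkene `[CH2:5]=[CH:3]c1cccc(F)c1`. The sulfur is drawn as a stereocentre on the reactant side; in the sulfide, S2 has two like methyl groups and carries no such mark. Its formal charge is gone, and so is the one on C7. The new bond is H3-C7, which turns the charged methylene carbon into one of the two methyl groups of the sulfide. Two bonds are lost: H3-C3 breaks and C5-S2 breaks. C3-C5 rises to a double bond, and the alkene has C5 as its methylene end and C3 as the carbon bearing the ring. In this class one molecule becomes two; each reaction energy is the difference between the separate, relaxed molecules of the two sides: what the product side has, less what the reactant side has; the geometries, the harmonic frequencies and the energies all come from one level, B3LYP-D3(BJ)/def2-SVP in the gas phase; each species counts as an ideal gas at 1 atm, 298.15 K. The electronic reaction energy of this step, -32.8 kcal/mol, becomes -45.6 kcal/mol in free energy: the correction amounts to -12.8 kcal/mol. One molecule ends as two, so vibration has turned into free motion: the entropy term alone comes to -12.0 kcal/mol; the rest of the correction, -0.8 kcal/mol, is zero-point energy and thermal enthalpy. Taking every class together, over 8,144 computed steps in which one molecule becomes two, none larger than 24 non-hydrogen atoms, -15.1 kcal/mol is the median correction, and from -17.1 kcal/mol to -13.3 kcal/mol lie four in five; so a step of no known class is estimated by its electronic reaction energy less 15.1 kcal/mol, with 2.0 kcal/mol as the margin. That margin comes from the steps counted, most of which lose a small molecule, and does not hold for every class: many steps that split a molecule take off about 18 kcal/mol. For the 50 steps counted in this class alone the correction has a median of -12.9 kcal/mol and spans -13.6 kcal/mol to -11.8 kcal/mol in four cases of five; this step lies inside that range. The class's rule gives a further step's reaction energy in free energy as its electronic reaction energy less 12.9 kcal/mol, give or take 1.1 kcal/mol (how far that range reaches from its median); it is the correction's spread that the margin measures: how accurate the reaction energy is at this level is another matter. Here the rule by the count of molecules yields -47.9 kcal/mol and the calculation -45.6 kcal/mol: a gap of 2.3 kcal/mol, outside that rule's margin of 2.0 kcal/mol. By the class's rule the estimate is -32.8 kcal/mol less 12.9 kcal/mol, or -45.7 kcal/mol: a gap of 0.1 kcal/mol to the computed -45.6 kcal/mol, inside that rule's margin of 1.1 kcal/mol; the nearer estimate is the class's.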